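`C/[N+:5]([CH2-:2])=[CH:4]/C.C[C:9]#[C:8]C(F)(F)F`

Five atoms make up the ring in which the bonds change: C2, N5 and C4 of `C/[N+:5]([CH2-:2])=[CH:4]/C`, and C8 and C9 of `C[C:9]#[C:8]C(F)(F)F`. Of the three atoms in the chain, N5 bears a methyl group, a single bond to the methylene end C2 and a double bond to C4, and C4 bears a methyl group of its own. C8 and C9 share a triple bond; C9 bears a methyl group and C8 the trifluoromethyl group.

Which atom bonds to which? C2 and C4 stand at the two ends of the chain, C8 and C9 at the two ends of the triple bond, and two pairings are open. On path 2, C4-C8 and C2-C9 form: `C/[N+:5]([CH2-:2])=[CH:4]/C.C[C:9]#[C:8]C(F)(F)F>>C[N:5]1[CH2:2][C:9](C)=[C:8](C(F)(F)F)[C@@H:4]1C`. On path 1, C4-C9 and C2-C8 form: `C/[N+:5]([CH2-:2])=[CH:4]/C.C[C:9]#[C:8]C(F)(F)F>>C[N:5]1[CH2:2][C:8](C(F)(F)F)=[C:9](C)[C@@H:4]1C`. Either way a five-membered ring closes, C4-N5 drops to a single bond and C8-C9 ends as the double bond of the ring. In `C[C:9]1=[C:8](C(F)(F)F)[C@H:4](C)[N:5](C)[CH2:2]1` the ring carbon that bears the trifluoromethyl group is bonded to C4; in `CC1=C(C(F)(F)F)CN(C)[C@H]1C` the ring carbon that bears the methyl group is.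

The yardstick for the next question is bond order: the bond orders are of Wiberg's kind, in the IAO basis, at B3LYP-D3(BJ)/def2-SVP. How far have the two new bonds come on path 2? Here C4-C8 stands at 15% of its change in bond order at the transition state of path 2, and C2-C9 stands at 17% of its change in bond order. The two forming bonds have made 16% of their change in bond order on average. C2-C9 and C4-C8 are about equally far along at the transition state of path 2.

Path 1 brings the question to C4-C9 and C2-C8. In the calculation, C4-C9 stands at 15% of its change in bond order at the transition state of path 1, and C2-C8 stands at 15% of its change in bond order. The two forming bonds have made 15% of their change in bond order on average. Of this pair, too, the calculation says that at the transition state of path 1, C2-C8 and C4-C9 are about equally far along.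

How high is each barrier? Energies enter here, and unless the sentence names something else, read every energy as electronic energy at ωB97M-V/def2-TZVP on geometries from B3LYP-D3(BJ)/def2-SVP in the gas phase and every barrier as measured from the separated molecules. The barrier in electronic energy above the separated molecules at ωB97M-V/def2-TZVP//B3LYP-D3(BJ)/def2-SVP in the gas phase on path 2, -3.4 kcal/mol, and that on path 1, -3.1 kcal/mol, are about the same. Put as one gap, the barrier in electronic energy above the separated molecules at ωB97M-V/def2-TZVP//B3LYP-D3(BJ)/def2-SVP in the gas phase of path 1 and that of path 2 lie 0.3 kcal/mol apart, which counts as about the same.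

Does either path stand apart in energy? Path 2 and path 1 lie too close to name a winner.

What of the two ends of the paths? The two products are isomers of one another, and the question now is what each reaction comes to overall. The reaction energy in electronic energy between the separate, relaxed molecules of the two sides at ωB97M-V/def2-TZVP//B3LYP-D3(BJ)/def2-SVP in the gas phase on path 2, -89.5 kcal/mol, and that on path 1, -89.6 kcal/mol, are about the same.

Where do the transition states themselves stand on their paths? The transition state is early in both paths, and the mean share of their change in bond order that the two forming bonds have made at the transition state of path 2, 16%, and that at the transition state of path 1, 15%, are about the same.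

How evenly is the work shared between the two new bonds on each path? The synchronicity at the transition state of path 2, 0.94, is smaller than that at the transition state of path 1, 1.00.

A last question remains: how far does the gap hang on the method? The barrier in electronic energy above the separated molecules at B3LYP-D3(BJ)/def2-SVP in the gas phase on path 2, -6.6 kcal/mol, and that on path 1, -6.0 kcal/mol, are about the same.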